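`CC[C:5](=[CH2:4])[O:7][B:1](C)C.[CH2:8]=[O:6]`

An ethyl group on C5 and two methyl groups on B1 sit at the reacting atoms of `CC[C:5](=[CH2:4])[O:7][B:1](C)C.[CH2:8]=[O:6]>>CC[C:5]([CH2:4][CH2:8][O:6][B:1](C)C)=[O:7]`. The step drawn here, read from left to right, is an aldol addition of a boron enolate to an aldehyde over a ring of six in which boron passes from the enolate's oxygen to the aldehyde's. On the left stands the boron enolate `[CH2:4]=[C:5](CC)[O:7][B:1](C)C`: C4 is a methylene end, joined by a double bond to C5, and C5 also bears O7, which is bonded to B1. The aldehyde partner is formaldehyde, `[CH2:8]=[O:6]`, with two hydrogens on C8 and a double bond between C8 and O6. The right side holds one molecule, `CC[C:5](=[O:7])[CH2:4][CH2:8][O:6][B:1](C)C`, a ketone whose chain ends in an oxygen bonded to boron. Its C5 is the ketone carbon, carrying O7 by a double bond, the ethyl group and C4. From C4 the chain runs through C8 to O6, and O6 is bonded to B1, the boron with the two methyl groups. Two bonds are new on this side: C4-C8 forms between the methylene end of the enolate and the carbon of the aldehyde, and B1-O6 forms between boron and the aldehyde's oxygen. O7-B1 breaks. C5-O7 rises to a double bond, C4-C5 drops to a single bond, and O6-C8 drops to a single bond. Both levels are run on one set of geometries, from B3LYP-D3(BJ)/def2-SVP; the energies are electronic, in the gas phase; each reaction energy is taken between the separate, relaxed molecules of the two sides. From M06-2X/def2-TZVP to ωB97M-V/def2-TZVP this step's reaction energy goes from -35.4 kcal/mol to -35.8 kcal/mol: the reaction energy shifts by -0.4 kcal/mol. Among the 54 steps counted for this class, the shift has a median of -0.7 kcal/mol, eight of ten from -1.0 kcal/mol to -0.2 kcal/mol; among those counted, this step lies inside that span. As to a further step of the class, take 0.7 kcal/mol off its reaction energy at M06-2X/def2-TZVP to estimate the one at ωB97M-V/def2-TZVP, with a margin of 0.5 kcal/mol, as far as that span reaches from the median; what the margin covers is the shift's spread among the counted steps, not the error of either level. For this step the rule yields -35.4 kcal/mol less 0.7 kcal/mol, that is -36.1 kcal/mol, where ωB97M-V/def2-TZVP gives -35.8 kcal/mol; the difference, 0.3 kcal/mol, is inside the margin.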